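Bonds to sort out in `C[CH:2]([NH:9][CH:4](O)O)[CH3:5]>>C/[CH:2]=[NH+:9]/[C-:4](O)O.[CH4:5]`: C5-H4 has to be made, C4-H4 and C2-C5 have to be broken. The steps of its class are taken from two public data sets and computed anew: those in which the same pattern of bonds between the same elements forms, breaks and changes in order.

The reactant is a single open-chain molecule with N9 at its centre. N9 carries three things: an isopropyl group through C2, the carbon C4, and a hydrogen of its own. C2 is the central carbon of that isopropyl group: besides N9 it bears one hydrogen and two methyl groups. C5 is one of those methyl carbons, and the other methyl group stays unlabelled. C4 bears two hydroxyl groups, H4 and N9. The two atoms that have to meet, C5 and H4, sit on different carbons, and the chain between them as drawn runs C5, C2, N9, C4, H4.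

Now the changes, all in the same step. C4-H4 breaks and C5-H4 forms, so H4 passes from C4 to the methyl carbon C5. C2-C5 breaks as well, so that methyl carbon parts from C2 and one molecule becomes two. C2-N9 rises to a double bond. The two hydroxyl groups stay on C4 on both sides of the reaction, and the hydrogen on N9 stays where it is.

New on the product side are methane, which holds C5 and H4, and the C2-N9 double bond in the second molecule. In that molecule N9 bears a formal positive charge, C2 bears the remaining methyl group and its hydrogen, and C4 bears a formal negative charge beside its two hydroxyl groups.

The geometries come from B3LYP-D3(BJ)/def2-SVP; the barriers, electronic energies in the gas phase, count from the minimum at the reactant end of the path. +0.2 kcal/mol: by so much this step's barrier moves from M06-2X/def2-TZVP, 88.1 kcal/mol, to ωB97M-V/def2-TZVP, 88.3 kcal/mol. Of its class 48 steps are computed alike: for them that move has a median of +0.3 kcal/mol, and eight of ten lie between -0.4 kcal/mol and +1.1 kcal/mol: this step lies inside that span. The class's median move, +0.3 kcal/mol, is small: what counts on a next step of this class computed alike is the allowance: the barrier at M06-2X/def2-TZVP with the median added came within 0.8 kcal/mol of the barrier at ωB97M-V/def2-TZVP in eight of ten or more of these steps. For this step too the sum came within the allowance: 88.4 kcal/mol, 0.1 kcal/mol from its barrier at ωB97M-V/def2-TZVP; without the median added the miss is 0.2 kcal/mol; this step is one of the 48 steps counted.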